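`C[Se@@:6](=[O:3])[CH2:2]/[CH:4]=[CH:5]/c1ccco1`

Se6 carries a methyl group and the oxygen O3, and a furan ring sits on C5, the alkene carbon at the other end of the allyl chain, in the step `C[Se@@:6](=[O:3])[CH2:2]/[CH:4]=[CH:5]/c1ccco1>>C[Se:6][O:3][C@H:5](c1ccco1)[CH:4]=[CH2:2]`. The step drawn here, read from left to right, is a [2,3]-sigmatropic rearrangement of an allylic sulfoxide or selenoxide (the Mislow-Evans type). The reactant is a selenoxide: Se6 is a stereocentre, drawn with one configuration, and holds O3 by a double bond and the methylene carbon C2 by a single bond. C2 is joined to C4, and C4 and C5 share a trans double bond, each bearing one hydrogen. In the product, O3 bridges Se6 and C5, and the chain ends in a vinyl group made up of C4 and C2. The C5-O3 bond forms and the C2-Se6 bond breaks. C4-C2 rises to a double bond, while C5-C4 and Se6-O3 each drop to a single bond. The stereocentre of the product is C5, which holds hydrogen, the furan ring, O3 and C4. At the saddle point the reacting atoms form a ring of five atoms: Se6, O3, C5, C4 and C2. The zero of every barrier is the reactant at its lowest located minimum; the level is B3LYP-D3(BJ)/def2-SVP throughout, and the kind of energy is electronic; no structure was relaxed in a solvent model: each such model acts on the gas-phase geometries as they are. The barrier of this step is 10.8 kcal/mol in the gas phase, 13.0 kcal/mol in a conductor-like polarizable continuum model of acetonitrile: a change of +2.2 kcal/mol. Looking at all 157 counted steps of this class, the shifts centre on a median of +2.8 kcal/mol, with eight of ten inside +1.9 kcal/mol to +3.4 kcal/mol; this step is one of the counted; it lies within that span. Where a further step of this class comes in, to get the barrier in the conductor-like model of acetonitrile, add 2.8 kcal/mol to the one in the gas phase; the margin that goes with the estimate is 0.9 kcal/mol, the span's greatest distance from the median; the margin tells how well the one medium's barrier can stand in for the other's, nothing on the continuum model's accuracy. With this step's own numbers the rule reads 10.8 kcal/mol plus 2.8 kcal/mol, or 13.6 kcal/mol, beside 13.0 kcal/mol computed in the conductor-like model of acetonitrile, a distance of 0.6 kcal/mol, inside the margin; the barrier in the gas phase, left as it is, lies 2.2 kcal/mol from the value computed in the conductor-like model of acetonitrile. With the geometries unchanged, a better level, ωB97M-V/def2-TZVP, gives this step a gas-phase barrier of 19.3 kcal/mol.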